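The five-membered ring of `COC(=O)[C:2]1=[CH:5]C[CH:7]=[CH:3]1` holds two conjugated double bonds, with C5 and C7 at the ends and C2 and C3 inside; the ester group sits on C2, next to C5. In `[O:9]=[CH:6]C(F)(F)F` the carbonyl carbon C6 bears a trifluoromethyl group and is doubly bonded to O9. In the step, C5-C6 forms and C7-O9 forms. C2-C3 rises to a double bond, while C5-C2, C3-C7 and C6-O9 each drop to a single bond. The product `COC(=O)C1=C[C@H]2C[C@@H]1[C@@H](C(F)(F)F)O2` is a bridged bicyclic ether. At the transition state the reacting atoms form a ring of six atoms, in the endo shape.

The forecaster reasoned that the trifluoromethyl group makes C6 strongly electrophilic and the aldehyde a good partner for the ring's end carbons. The forecaster thought that the ester group takes some electron density from the ring at some cost in reactivity. It reasoned that the ring already fixes the two double bonds in the reactive arrangement, so that no conformational price would be paid. A barrier somewhat under that of a plain hydrocarbon cycloaddition of this ring was expected. For the reaction energy, the forecaster argued that two pi bonds are exchanged for two sigma bonds and that the remaining double bond stays conjugated with the ester group. Against this, the forecaster judged that the bicyclic product is strained and that the carbonyl pi bond is strong, so a smaller release of energy than in an all-carbon case was expected.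

A convention comes before any energy: barriers are counted from the separated molecules; unless something else is named they are given in electronic energy, in the gas phase, at ωB97M-V/def2-TZVP//B3LYP-D3(BJ)/def2-SVP. The saddle point then stands as a 12.2 kcal/mol barrier in electronic energy above the separated molecules at ωB97M-V/def2-TZVP//B3LYP-D3(BJ)/def2-SVP in the gas phase. On this height, the blind forecast of 16.0 kcal/mol for the barrier in electronic energy above the separated molecules at ωB97M-V/def2-TZVP//B3LYP-D3(BJ)/def2-SVP in the gas phase came out 3.8 kcal/mol too high. The product side is reached with a reaction energy of -20.3 kcal/mol in electronic energy between the separate, relaxed molecules of the two sides at ωB97M-V/def2-TZVP//B3LYP-D3(BJ)/def2-SVP in the gas phase. The blind forecast of -18.0 kcal/mol for the reaction energy in electronic energy between the separate, relaxed molecules of the two sides at ωB97M-V/def2-TZVP//B3LYP-D3(BJ)/def2-SVP in the gas phase came out 2.3 kcal/mol too high.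

The same saddle point can be quoted in other kinds of energy. With vibrational ground-state terms included, the calculation has a 14.3 kcal/mol barrier in electronic energy with zero-point energy above the separated molecules at ωB97M-V/def2-TZVP//B3LYP-D3(BJ)/def2-SVP in the gas phase. The enthalpy of activation is the difference in enthalpy, meaning electronic energy plus zero-point and thermal terms, between the transition state and the chosen starting point. Here it amounts to a 13.4 kcal/mol barrier in enthalpy above the separated molecules at ωB97M-V/def2-TZVP//B3LYP-D3(BJ)/def2-SVP in the gas phase. The next kind is a 28.3 kcal/mol barrier in free energy (harmonic, 1 atm) above the separated molecules at ωB97M-V/def2-TZVP//B3LYP-D3(BJ)/def2-SVP in the gas phase. A different treatment of the low modes leads to a 28.8 kcal/mol barrier in free energy (low modes after Grimme, 1 atm) above the separated molecules at ωB97M-V/def2-TZVP//B3LYP-D3(BJ)/def2-SVP in the gas phase. The other standard state brings a 26.9 kcal/mol barrier in free energy (low modes after Grimme, 1 M) above the separated molecules at ωB97M-V/def2-TZVP//B3LYP-D3(BJ)/def2-SVP in the gas phase.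

The level of theory remains to be varied: keeping the structures of the saddle point and of the minima on both sides as B3LYP-D3(BJ)/def2-SVP gave them, the barrier in electronic energy above the separated molecules in the gas phase is 6.9 kcal/mol at B3LYP-D3(BJ)/def2-SVP, 8.2 kcal/mol at M06-2X/6-31G(d), 9.2 kcal/mol at PBE0-D3(BJ)/def2-TZVP and 12.2 kcal/mol at ωB97M-V/def2-TZVP. Against the level of the geometry, in electronic energy in the gas phase, the change from B3LYP-D3(BJ)/def2-SVP to M06-2X/6-31G(d)//B3LYP-D3(BJ)/def2-SVP raises the barrier, counted from the separated molecules, by 1.4 kcal/mol. Likewise, in electronic energy in the gas phase, the change from B3LYP-D3(BJ)/def2-SVP to PBE0-D3(BJ)/def2-TZVP//B3LYP-D3(BJ)/def2-SVP raises the barrier, counted from the separated molecules, by 2.4 kcal/mol.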